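Question: how high is the barrier for the splitting of `O=CNC(=O)O` into `O=CO` and `N=C=O`, and how does that number move when the level of theory is changed?

Begin with the drawn structure, `O=[CH:7][NH:5][C:2](=O)[OH:8]`. N5 carries one hydrogen and stands between two carbonyl carbons. C7 is the carbon of a formyl group: it bears a hydrogen and a doubly bonded oxygen. C2 is the carbon of a carboxyl group: it bears a doubly bonded oxygen and the hydroxyl oxygen O8. In the products, `O=[CH:7][OH:8]` and `O=[C:2]=[NH:5]`, the hydroxyl group sits on C7 and no longer on C2. Four bonds are therefore redrawn. C7-O8 forms. N5-C7 breaks. C2-O8 breaks. N5-C2 rises to a double bond. The hydrogen on O8 stays on O8 and the hydrogen on N5 stays on N5, so the whole hydroxyl group travels from one carbon to the other. At the saddle point the reacting atoms C7, N5, C2 and O8 form a ring of four atoms.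

The saddle point and the minima on both sides of it were optimised at B3LYP-D3(BJ)/def2-SVP; every other level enters as a single point on those geometries. What does each level give for the barrier? What does each give for the reaction energy? Which way does each change of level move the barrier?

The convention comes before any energy: barriers are counted from the minimum at the reactant end of the path; unless something else is named they are given in electronic energy, in the gas phase, at B3LYP-D3(BJ)/def2-SVP.

For the barrier the calculation gives the following: on the geometries optimised at B3LYP-D3(BJ)/def2-SVP, the saddle point's and those of the minima on both sides, the barrier in electronic energy above the minimum at the reactant end of the path in the gas phase comes to 61.6 kcal/mol at B3LYP-D3(BJ)/def2-SVP, 61.8 kcal/mol at B3LYP/def2-SVP, 63.0 kcal/mol at M06-2X/def2-TZVP and 61.0 kcal/mol at ωB97M-V/def2-TZVP.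

Now the reaction energies. At the geometry's own level the calculation gives a 13.1 kcal/mol reaction energy in electronic energy between the minima at the two ends of the path at B3LYP-D3(BJ)/def2-SVP in the gas phase. The next level gives a 12.6 kcal/mol reaction energy in electronic energy between the minima at the two ends of the path at B3LYP/def2-SVP//B3LYP-D3(BJ)/def2-SVP in the gas phase. Then comes a 12.7 kcal/mol reaction energy in electronic energy between the minima at the two ends of the path at M06-2X/def2-TZVP//B3LYP-D3(BJ)/def2-SVP in the gas phase. The fourth level gives a 12.5 kcal/mol reaction energy in electronic energy between the minima at the two ends of the path at ωB97M-V/def2-TZVP//B3LYP-D3(BJ)/def2-SVP in the gas phase.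

The shifts of the barrier come in the same order of levels. In electronic energy in the gas phase, the change from B3LYP-D3(BJ)/def2-SVP to B3LYP/def2-SVP//B3LYP-D3(BJ)/def2-SVP moves the barrier, counted from the minimum at the reactant end of the path, by 0.2 kcal/mol, which counts as about the same. In electronic energy in the gas phase, the change from B3LYP-D3(BJ)/def2-SVP to M06-2X/def2-TZVP//B3LYP-D3(BJ)/def2-SVP raises the barrier, counted from the minimum at the reactant end of the path, by 1.4 kcal/mol. In electronic energy in the gas phase, the change from B3LYP-D3(BJ)/def2-SVP to ωB97M-V/def2-TZVP//B3LYP-D3(BJ)/def2-SVP moves the barrier, counted from the minimum at the reactant end of the path, by 0.6 kcal/mol, which counts as about the same.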